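Bonds to make and break in `O=[C:6]([CH:3]=[N+:5]=[N-:1])[CH2:2]Cc1ccc(F)cc1>>[N:1]#[N:5].O=[C:6]=[CH:3][CH2:2]Cc1ccc(F)cc1`: C2-C3 forms, while C2-C6 and C3-N5 break. The step drawn here, read from left to right, is a Wolff rearrangement.

Note to self, reactant atom by atom. It is one molecule, a diazo ketone. C6 is the carbonyl carbon: it carries the oxygen and has two carbon neighbours, C3 and C2. C3 is the diazo carbon; it bears one hydrogen and is doubly bonded to N5. N5 carries the formal plus charge and is doubly bonded to N1, the terminal nitrogen, which carries the formal minus charge. C2 is a methylene carbon with two hydrogens. Its remaining bond goes to a second methylene carbon, unlabelled, and that carbon is attached to a benzene ring with a fluorine para to the chain. The unlabelled atoms keep their bonds as drawn.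

Now the changes. Breaking C3-N5 takes both nitrogens away from C3 as a separate molecule, and N5-N1 rises to a triple bond: that piece is dinitrogen, with no formal charges left. Breaking C2-C6 takes the chain off the carbonyl carbon, and the new bond C2-C3 puts the same chain on the former diazo carbon. The other product is a ketene, in which C6-C3 rises to a double bond. C6 now bears the oxygen and C3 as its two neighbours, and C3 bears its one hydrogen and C2.

The geometries come from B3LYP-D3(BJ)/def2-SVP; the barriers, electronic energies in the gas phase, count from the reactant at its lowest located minimum. This step's barrier reads 43.3 kcal/mol at B3LYP-D3(BJ)/def2-SVP and 37.5 kcal/mol at B3LYP-D3(BJ)/def2-TZVP, a move by -5.8 kcal/mol. For that change the class's median is -5.7 kcal/mol over 101 steps computed alike; eight of ten lie between -6.2 kcal/mol and -4.9 kcal/mol; this step lies inside that span. In eight of ten or more of these steps the class's median, added to the barrier at B3LYP-D3(BJ)/def2-SVP, gave the barrier at B3LYP-D3(BJ)/def2-TZVP to within 0.8 kcal/mol: on a next step of the class computed alike allow for that much. For this step too the sum came within the allowance: 37.6 kcal/mol, 0.1 kcal/mol from its barrier at B3LYP-D3(BJ)/def2-TZVP; taken as it is, the barrier at B3LYP-D3(BJ)/def2-SVP misses that at B3LYP-D3(BJ)/def2-TZVP by 5.8 kcal/mol; this step is one of the 101 steps counted.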